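Which bonds have to be made and broken in `CCC/[C:8](C)=[S+:1]/[O-:3].FC(F)(F)OC[C:7]#[CH:9]>>CCC[C@:8]1(C)[S:1][O:3][C:7](COC(F)(F)F)=[CH:9]1`, and what barrier does the calculation give for this step?

The step drawn here, read from left to right, is a 1,3-dipolar cycloaddition of a sulfine (a thiocarbonyl oxide) to an alkyne.

Two bonds have to be made: C8-C9 joins the carbon of the sulfine to the terminal carbon of the alkyne, and O3-C7 joins the oxygen of the sulfine to the inner carbon of the alkyne. No bond breaks as drawn. C8-S1 drops to a single bond, and C9-C7 drops to a double bond. S1-O3 is drawn as a single bond on both sides.

The sulfine is a chain of three atoms, C8, S1 and O3, with S1 in the middle. C8 is doubly bonded to S1, S1 bears the formal positive charge, and O3 bears the formal negative charge. C8 carries a methyl group and a propyl group and no hydrogen. The alkyne is terminal: C9 bears one hydrogen, and C7 bears a methylene group whose oxygen carries a trifluoromethyl group. At the saddle point the reacting atoms form a ring of five atoms.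

The product holds a new five-membered ring of C8, S1, O3, C7 and C9, and it is neutral as drawn, with no formal charges. C8 now bears the methyl group, the propyl group, S1 and C9, four different substituents, and it is drawn with one defined configuration. S1 has two single bonds, to C8 and O3. C9 keeps its hydrogen, C7 keeps its methylene group and now bears O3 as well, and the ring's double bond joins these two carbons.

Both barriers are electronic energies in the gas phase, counted from the separated molecules, on geometries from B3LYP-D3(BJ)/def2-SVP. The barrier of this step: 10.6 kcal/mol at B3LYP-D3(BJ)/def2-SVP; 20.7 kcal/mol at ωB97M-V/def2-TZVP; the move, +10.1 kcal/mol. That move has a median of +10.6 kcal/mol in its class (511 steps computed alike) and runs from +9.5 kcal/mol to +11.7 kcal/mol in eight of ten: this step lies inside that span. For a next step of this class computed alike: add the class's median to the barrier at B3LYP-D3(BJ)/def2-SVP and allow for 1.1 kcal/mol: so near the sum came to the barrier at ωB97M-V/def2-TZVP in eight of ten or more of these steps. On this step itself 10.6 kcal/mol with the median added gives 21.2 kcal/mol, 0.5 kcal/mol from the 20.7 kcal/mol at ωB97M-V/def2-TZVP: within that allowance.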